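Problem. Take the reaction `O[CH:2]=[CH2:5].C[O:3][CH3:1]>>C[O:3][CH:2](O)[CH2:5][CH3:1]`, in which an ether adds over the carbon-carbon double bond of an enol to give a single product. How high is the barrier, and how long are the three forming and breaking bonds at the transition state? Energies are given in electronic energy at B3LYP-D3/TZVP in the gas phase, unless something else is named, and a barrier is counted from the separate reactants, each as the data set optimised it on its own. Bond orders and charges are ours, at B3LYP-D3(BJ)/def2-SVP on the geometries of the RGD1 data set; the energies are that set's own, at B3LYP-D3/TZVP; the set assigned the saddle point to this reaction with a trained classifier, and it reports no path followed from it at a DFT level.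

Solution. Read the drawn structures side by side. In the reactants, O3 of `C[O:3][CH3:1]` carries two methyl groups, and one of them is C1. In `[CH2:5]=[CH:2]O`, C2 bears the hydroxyl group and is double-bonded to the methylene carbon C5. In the product `[CH3:1][CH2:5][CH:2](O)[O:3]C`, O3 is bonded to C2 and keeps its other methyl group, while C1 sits on C5 as the end of an ethyl group. So C1-O3 breaks, O3-C2 forms and C1-C5 forms, and C2-C5 drops to a single bond. The four reacting atoms C1, O3, C2 and C5 make a ring of four at the saddle point, with the methyl carbon held between the oxygen it was bonded to and the carbon that receives it.

That leaves the things a solver has to decide. How close have the two partners come at each of the two new bonds, and how stretched is the old carbon-oxygen bond? The geometry of the saddle point shows C1-C5 at 2.50 Å and O3-C2 at 1.63 Å and C1-O3 at 1.92 Å at the transition state.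

Lengths of unlike bonds are awkward to set against each other, and bond orders help here; charges are IAO charges and bond orders are Wiberg bond orders in the IAO basis, at B3LYP-D3(BJ)/def2-SVP on the data set's geometries. Which of the two new bonds has come further? On this point, at the transition state, C1-C5 is less advanced than O3-C2: O3-C2 stands at 66% of its change in bond order at the transition state, and C1-C5 stands at 44% of its change in bond order. What of the bond that is given up? There, C1-O3 stands at 53% of its change in bond order. And what remains of the double bond? The calculation gives a bond order of 1.24 for C2-C5.

Where does the saddle point stand between the two sides? By the bond orders, the transition state is central, and the three forming and breaking bonds have made 55% of their change in bond order on average at the transition state.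

Now the height. A methyl group changes hands inside a four-membered ring; what does that cost? The calculation gives a barrier in electronic energy at B3LYP-D3/TZVP in the gas phase (above the separate reactants, each as the data set optimised it on its own) that comes to 74.0 kcal/mol. What does the product side return? The calculation gives a reaction energy of -30.0 kcal/mol in electronic energy at B3LYP-D3/TZVP in the gas phase (between the molecules of the two sides, each as the data set optimised it on its own). For the way back, the calculation gives a 104.0 kcal/mol reverse barrier in electronic energy at B3LYP-D3/TZVP in the gas phase (above the product as the data set optimised it on its own).

In short: a barrier of 74.0 kcal/mol in electronic energy at B3LYP-D3/TZVP in the gas phase (above the separate reactants, each as the data set optimised it on its own); C1-C5 at 2.50 Å and O3-C2 at 1.63 Å and C1-O3 at 1.92 Å at the transition state.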